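Which bonds have to be made and broken in `C/[N:1]=[N+:4](\C)[N-:8]c1ccccc1.C[C:5]#[CH:6]>>C[N:1]1[N:4](C)[N:8](c2ccccc2)[C:5](C)=[CH:6]1`?

Two bonds have to be made, N1-C6 and N8-C5, and two bonds give up order in the drawing: N1-N4 drops to a single bond, and the triple bond C5-C6 drops to a double bond. As drawn, from left to right, this step is a 1,3-dipolar cycloaddition of an azimine to an alkyne.

Let us take the two molecules in turn. The azimine `C/[N:1]=[N+:4](\C)[N-:8]c1ccccc1` is an open chain of three nitrogens, N1, N4 and N8. N1 is the end that carries a methyl group and the double bond to N4. N4, the middle atom, carries a second methyl group and the formal positive charge. N8, the other end, is joined to N4 by a single bond as drawn, and it carries a phenyl ring and the formal negative charge. The alkyne `[CH:6]#[C:5]C` has two unlike ends: C6 is the terminal carbon and bears a hydrogen, while C5 bears a methyl group.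

Now pair the ends. N1, the nitrogen with the methyl group, bonds to C6, the carbon with the hydrogen. N8, the nitrogen with the phenyl ring, bonds to C5, the carbon with the methyl group. At the saddle point the reacting atoms N1, N4, N8, C5 and C6 form a ring of five atoms.

The product `C[C:5]1=[CH:6][N:1](C)[N:4](C)[N:8]1c1ccccc1` has a new ring of five atoms, three nitrogens in a row and two carbons, closed by the new bonds N1-C6 and N8-C5. The formal charges are gone, and in the ring N1 and N4 each bear a methyl group, N8 its phenyl ring, C5 its methyl group and C6 its hydrogen.

Electronic energies in the gas phase, barriers from the separated molecules; both levels on geometries from B3LYP-D3(BJ)/def2-SVP. -8.4 kcal/mol: by so much this step's barrier moves from B3LYP/def2-SVP, 19.7 kcal/mol, to B3LYP-D3(BJ)/def2-SVP, 11.3 kcal/mol. For that change the class's median is -8.8 kcal/mol over 255 steps computed alike; eight of ten lie between -10.2 kcal/mol and -7.4 kcal/mol; this step lies inside that span. In eight of ten or more of these steps the class's median, added to the barrier at B3LYP/def2-SVP, gave the barrier at B3LYP-D3(BJ)/def2-SVP to within 1.4 kcal/mol: on a next step of the class computed alike allow for that much. Held against this step: the sum, 10.9 kcal/mol, lies 0.4 kcal/mol from the barrier at B3LYP-D3(BJ)/def2-SVP, 11.3 kcal/mol: inside the allowance.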